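How high is the barrier in front of the step you have here? Take the reaction as drawn: `c1c[c:2]c(c(c1O)/N=N/c1ccc(cc1)C(=O)/C=C/c1c(Cl)cc(cc1)Cl)OC[CH:7]=[CH2:3]>>C1[CH:7][CH2:3][c:2]2ccc(O)c(/N=N/c3ccc(C(/C=C/c4ccc(cc4Cl)Cl)=O)cc3)c2O1`. The change drawn is an attack of an aryl radical on an allyl group that closes a six-membered ring.

What can you read off the structures? C2 is the ring carbon with the open valence, and it bears no hydrogen in the reactant. Its neighbour on the ring carries the allyloxy group: the oxygen links through a methylene group to C7, and C7 is double-bonded to C3. On the other side of that neighbour stands the azo group, with a hydroxyl group on the next ring carbon. The second nitrogen of the azo group carries a benzene ring with the ketone side chain and its dichlorophenyl ring.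

Which bonds change? C3-C2 forms, and C3-C7 falls to a single bond. The new ring runs through C2, its neighbour, the oxygen, the methylene carbon, C7 and C3. That gives the product a six-membered ring, and in the product C7 carries the open valence.

So what do you ask of the transition state? How close are C3 and C2, and how much of the double bond is left? The optimised structure shows C3-C2 of length 2.33 Å at the saddle point, with C3-C7 at 1.35 Å at the saddle point. Beside that, you have C3-C7 measuring 1.32 Å in the path's first minimum and C3-C7 measuring 1.48 Å at the path's end. The closed ring has C3-C2 at 1.51 Å in the path's last minimum.

Now to the energies, and here is the setting: gas-phase electronic energy, with barriers counted from the path's first minimum. Energies and geometries stem from a neural network potential, OrbMol v2. The ring closure faces a 6.2 kcal/mol barrier. And where does the step finish? For the whole step you have a -39.0 kcal/mol reaction energy, from start to end of the path. The barrier belongs to one initial conformer. The potential aims to copy ωB97M-V with def2-TZVPD.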